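What could the forecaster see, and what not? It saw the drawn structures, the list of bonds that change, and the method and medium that were to be used. It saw no length, no bond order and no energy.

The structures say this much. The reactant is `[H]/N=[C:5](/C[N:1](N)[CH:2]=O)[C:3]#N`. N1 carries an amino group, the formyl carbon C2 and a methylene group, and that methylene group leads on to the imine carbon C5, which bears the cyano carbon C3. The products are `[H]/N=[C:5]1/C[N:1]1N` and `N#[C:3][CH:2]=O`. In the same step C5-C3 breaks and N1-C2 breaks, while C2-C3 forms and N1-C5 forms. The product that keeps N1 and C5 has a ring of three atoms with the imine outside it. The four reacting atoms make a ring of four atoms at the transition state.

From this the forecaster reasoned that nothing in the reactant is set up for the exchange. It pictured a cyano group that would have to swing across the chain and a nitrogen that would have to bend back onto a carbon two bonds away. The forecaster judged cyano groups to be poor migrating groups in a neutral closed-shell frame, and it thought the amide nitrogen a weak nucleophile toward the imine carbon. The barrier was therefore expected to lie above anything that heating could reach. The forecaster thought both products unfavourable, so the step should cost energy and the saddle point should come late. In the forecaster's view a late saddle point meant that both new bonds would be well on their way there. The carbon-carbon contact should stay somewhat long, the forecaster argued, since a linear cyano carbon would approach at an awkward angle. The ring-closing contact was expected to be a little shorter, since the tethered nitrogen could not reach far.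

What has to be known first? The geometry of the saddle point, and whether it is a true one. The optimised structure has a single imaginary frequency of 385i cm-1. How close has the cyano carbon come to the formyl carbon? The answer is a C2-C3 distance of 2.13 Å at the transition state, against a C2-C3 distance of 1.47 Å at the product end of the path. On this contact, the blind forecast of 2.05 Å for C2-C3 at the transition state was 0.08 Å too short, which counts as a hit. And the closure of the small ring? Here the calculation finds an N1-C5 distance of 1.54 Å, to be set beside an N1-C5 distance of 1.38 Å at the product end of the path. The blind forecast of 1.92 Å for N1-C5 at the transition state was 0.38 Å too long.

What of the two bonds that must go? The saddle point shows a C5-C3 distance of 2.22 Å and an N1-C2 distance of 1.53 Å.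

Lengths alone do not tell how far each bond has changed, and a second measure is needed: by bond order is meant the Wiberg bond order in the IAO basis, by charge the IAO charge, at B3LYP-D3(BJ)/def2-SVP. On that measure C5-C3 stands at 79% of its change in bond order at the transition state, and N1-C5 stands at 70% of its change in bond order. For the other pair, N1-C2 stands at 36% of its change in bond order, and C2-C3 stands at 32% of its change in bond order. Which motion carries the molecule over the top? Of the stretching of the four forming and breaking bonds in the imaginary mode, C5-C3 makes up 51%, and of the stretching of the four forming and breaking bonds in the imaginary mode, C2-C3 makes up 37%. Where, then, does the saddle point stand between the two ends? On average the four forming and breaking bonds stand at 54% of their change in bond order at the transition state. As to its place on the path, the blind forecast that the transition state would be late does not hold: the saddle point is central.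

What remains is the height, and a height needs a convention: unless something else is named, an energy here is an electronic energy at ωB97M-V/def2-TZVP on geometries from B3LYP-D3(BJ)/def2-SVP in the gas phase, and a barrier is counted from the minimum at the reactant end of the path. The products lie at a reaction energy in electronic energy between the minima at the two ends of the path at ωB97M-V/def2-TZVP//B3LYP-D3(BJ)/def2-SVP in the gas phase that comes to 56.4 kcal/mol. The climb itself comes out as a 97.8 kcal/mol barrier in electronic energy above the minimum at the reactant end of the path at ωB97M-V/def2-TZVP//B3LYP-D3(BJ)/def2-SVP in the gas phase. Against that number, the blind forecast of 62.0 kcal/mol for the barrier in electronic energy above the minimum at the reactant end of the path at ωB97M-V/def2-TZVP//B3LYP-D3(BJ)/def2-SVP in the gas phase was 35.8 kcal/mol too low.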